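Note to self, reading the groups off the drawing `C/[N:1]=[CH:8]\C.C[CH2:9][CH3:7]>>C[CH:9]=[CH2:7].C[NH:1][CH2:8]C`: N1 carries a methyl group, C8 carries a methyl group and one hydrogen, and N1 and C8 share the double bond of the imine. The class of this step gathers steps that start from two molecules, drawn from a public data set and recomputed at one level, in each of which, as here, a carbon-hydrogen bond forms, a hydrogen-nitrogen bond forms, two carbon-hydrogen bonds break, a carbon-carbon single bond becomes a double bond and a carbon-nitrogen double bond becomes a single bond. The class takes in which changing bonds share an atom and leaves out all else in a structure; in size the members go up to 9 non-hydrogen atoms. The second molecule is propane. C7 is one of its methyl carbons, with H7 among its three hydrogens. C9 is the central carbon, bound to C7, to the other methyl group and to two hydrogens, H9 being one of them. C9 and C7 are neighbours, and each gives up one hydrogen to the imine: C9-H9 breaks and H9-C8 forms, while C7-H7 breaks and H7-N1 forms. On the propane side, C9-C7 rises to a double bond; on the imine side, C8-N1 drops to a single bond. At the saddle point the reacting atoms form a ring of six atoms: N1, C8, H9, C9, C7 and H7. One product is propene, where C9 now bears the methyl group and one hydrogen and C7 bears two hydrogens. The other is an amine, where N1 now bears the former H7 and C8 bears two hydrogens, the former H9 among them. B3LYP-D3(BJ)/def2-SVP, gas phase, for energies, geometries and harmonic frequencies alike; in this class two molecules meet at the saddle point, and both barriers count from the separated molecules. No vibration is ever at rest; what all of them keep at absolute zero is the zero-point energy, and its change enters the barrier. The electronic barrier of this step, 43.9 kcal/mol, becomes 41.1 kcal/mol with zero-point energy: the correction amounts to -2.8 kcal/mol. Among 43 steps of this class the correction runs from -3.8 kcal/mol to -2.5 kcal/mol in four cases of five, with -3.1 kcal/mol as its median; the step told here lies inside that range. With 3.1 kcal/mol taken off, the electronic barrier met the barrier with zero-point energy within 0.7 kcal/mol in at least four of five counted steps; the same serves for a further step of the class. 43.9 kcal/mol less 3.1 kcal/mol leaves 40.8 kcal/mol; computed: 41.1 kcal/mol; the gap, 0.3 kcal/mol, lies inside the margin.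

How often such an estimate holds was counted on some computed cases of the class; for further cases it may hold less often.

With the geometries unchanged, a better level, ωB97M-V/def2-TZVP, gives this step an electronic barrier of 52.7 kcal/mol.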